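`CCC[C:8]#[N+:6][S-:7].C/[N:2]=[CH:1]/CC(F)(F)F`

The one change between the two reactions is the group on C8: propyl in one member, (methoxycarbonyl)methyl in the other. The two reactants that carry it are `CCCC#[N+][S-]` and `COC(=O)CC#[N+][S-]`, and both meet the same partner, `C/N=C/CC(F)(F)F`. For the propyl member the step is drawn as `CCC[C:8]#[N+:6][S-:7].C/[N:2]=[CH:1]/CC(F)(F)F>>CCC[C:8]1=[N:6][S:7][C@@H:1](CC(F)(F)F)[N:2]1C`. In each member C8 is bonded to N6 and N6 to S7, with a formal positive charge on N6 and a formal negative charge on S7. In the partner, N2 carries a methyl group and a double bond to C1, and C1 carries a trifluoroethyl group. Two bonds form, C8-N2 and S7-C1, while C8-N6 drops from a triple to a double bond and N2-C1 drops to a single bond. The varied group stands directly on C8, an atom that gains a bond in this step. Both groups are attached through a methylene carbon, and what differs lies beyond it: an ethyl end in the propyl member, a methoxycarbonyl group in the other. What does this change do to the barrier, and where does each step end?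

The energies that answer these questions come with one convention: energies are given in electronic energy at ωB97M-V/def2-TZVP//B3LYP-D3(BJ)/def2-SVP in the gas phase and a barrier is counted from the separated molecules, unless something else is named. In the calculation, going from the propyl member to the (methoxycarbonyl)methyl member lowers the barrier in electronic energy above the separated molecules at ωB97M-V/def2-TZVP//B3LYP-D3(BJ)/def2-SVP in the gas phase by 4.6 kcal/mol, from 3.4 kcal/mol to -1.2 kcal/mol.

Next come the two transition states, taken one bond at a time, and here by bond order is meant the Wiberg bond order in the IAO basis, at B3LYP-D3(BJ)/def2-SVP. Where on the path does each transition state stand? For this pair, the transition state is early in both members. How far has C8-N2 come, the bond made at the atom that carries the varied group? How far has S7-C1 come, at the other end of the chain, and how evenly do the two bonds change? On these counts, the two members are about the same in the mean share of their change in bond order that the two forming bonds have made, the share of its change in bond order that C8-N2 has made, the share of its change in bond order that S7-C1 has made and the synchronicity, all at the transition state.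

The step then closes the five-membered ring of `CCCC1=NS[C@@H](CC(F)(F)F)N1C` in the propyl member and of `COC(=O)CC1=NS[C@@H](CC(F)(F)F)N1C` in the (methoxycarbonyl)methyl member. Over the whole step, the reaction energy in electronic energy between the separate, relaxed molecules of the two sides at ωB97M-V/def2-TZVP//B3LYP-D3(BJ)/def2-SVP in the gas phase for the (methoxycarbonyl)methyl member, -50.4 kcal/mol, is lower than that for the propyl member, -44.9 kcal/mol. Beside the first pair of barriers stands a second pair: the barrier in electronic energy above the separated molecules at B3LYP-D3(BJ)/def2-SVP in the gas phase for the propyl member, -2.1 kcal/mol, is higher than that for the (methoxycarbonyl)methyl member, -6.5 kcal/mol.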